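How high is the barrier of the step `COC(=O)[CH:4]=[N+:5]=[N-:1].O=C(C(F)(F)F)[C:7]1=[CH:9]CCC1>>COC(=O)[C@@H:4]1[N:5]=[N:1][C@:7]2(C(=O)C(F)(F)F)CCC[C@H:9]12`, and how does that number depend on the kind of energy, the level and the medium? C4 carries a hydrogen and the methyl ester group and is bonded to N5, and N5 is bonded to the terminal N1. In the other molecule, C7 carries the trifluoroacetyl group and is double-bonded to C9, which carries a hydrogen, and both atoms belong to a five-membered ring. Two bonds form, C4-C9 and N1-C7, while C4-N5 and C9-C7 drop to a single bond. C4, N5, N1, C7 and C9 make up the new ring of five atoms. The step drawn here, read from left to right, is a 1,3-dipolar cycloaddition of a diazo compound to an alkene.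

The forecaster reasoned that C4 would be the nucleophilic end of the dipole and that the trifluoroacetyl group would pull density from C9, making C9 the natural partner of C4. The forecaster judged that this pairing should keep the barrier down, and that the fully substituted C7 and the twisting trifluoroacetyl group should push it up somewhat. The forecaster argued that two sigma bonds gained for two pi bonds should pay for the step in energy, and that the fused ring and the lost conjugation of the trifluoroacetyl group should take some of that back.

For the numbers that come next, here the level is ωB97M-V/def2-TZVP//B3LYP-D3(BJ)/def2-SVP in the gas phase, energies are told in electronic energy and a barrier is measured from the separated molecules, save where something else is named. The calculation places the saddle point at a barrier of 12.7 kcal/mol at ωB97M-V/def2-TZVP//B3LYP-D3(BJ)/def2-SVP in the gas phase, in electronic energy, above the separated molecules. As to the height of that saddle point, the blind forecast of 14.0 kcal/mol for the barrier in electronic energy above the separated molecules at ωB97M-V/def2-TZVP//B3LYP-D3(BJ)/def2-SVP in the gas phase turned out 1.3 kcal/mol too high, which counts as a hit.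

Now the kind of energy changes. With zero-point energy included, the saddle point stands at a barrier of 14.2 kcal/mol at ωB97M-V/def2-TZVP//B3LYP-D3(BJ)/def2-SVP in the gas phase, in electronic energy with zero-point energy, above the separated molecules. Enthalpy gives a barrier of 13.6 kcal/mol at ωB97M-V/def2-TZVP//B3LYP-D3(BJ)/def2-SVP in the gas phase, in enthalpy, above the separated molecules. Free energy with harmonic vibrations gives a barrier of 28.0 kcal/mol at ωB97M-V/def2-TZVP//B3LYP-D3(BJ)/def2-SVP in the gas phase, in free energy (harmonic, 1 atm), above the separated molecules. The treatment of low modes after Grimme gives each vibration an entropy between that of a harmonic oscillator and that of a free rotor, the softer the vibration the closer to the rotor, while zero-point energy and enthalpy stay harmonic. That treatment gives a barrier of 28.9 kcal/mol at ωB97M-V/def2-TZVP//B3LYP-D3(BJ)/def2-SVP in the gas phase, in free energy (low modes after Grimme, 1 atm), above the separated molecules. Moving the standard state gives a barrier of 26.1 kcal/mol at ωB97M-V/def2-TZVP//B3LYP-D3(BJ)/def2-SVP in the gas phase, in free energy (harmonic, 1 M), above the separated molecules. Its counterpart is a barrier of 27.0 kcal/mol at ωB97M-V/def2-TZVP//B3LYP-D3(BJ)/def2-SVP in the gas phase, in free energy (low modes after Grimme, 1 M), above the separated molecules.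

The level of theory is the next thing to vary. One set of structures, the saddle point and the minima on both sides as optimised at B3LYP-D3(BJ)/def2-SVP, gives a barrier in electronic energy above the separated molecules in the gas phase of 7.9 kcal/mol at B3LYP-D3(BJ)/def2-SVP, 7.1 kcal/mol at B3LYP-D3(BJ)/6-31G(d), 10.5 kcal/mol at ωB97X-D/def2-SVP and 12.7 kcal/mol at ωB97M-V/def2-TZVP. For the basis set, going from B3LYP-D3(BJ)/def2-SVP to B3LYP-D3(BJ)/6-31G(d)//B3LYP-D3(BJ)/def2-SVP, in electronic energy in the gas phase, moves the barrier, counted from the separated molecules, by 0.8 kcal/mol: the two values count as about the same. For the functional, going from B3LYP-D3(BJ)/def2-SVP to ωB97X-D/def2-SVP//B3LYP-D3(BJ)/def2-SVP, in electronic energy in the gas phase, raises the barrier, counted from the separated molecules, by 2.6 kcal/mol.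

The continuum models come last. At B3LYP-D3(BJ)/def2-SVP, in electronic energy, a conductor-like polarizable continuum model of acetonitrile in place of the gas phase moves the barrier, counted from the separated molecules, by 0.5 kcal/mol: the two values count as about the same, and at B3LYP-D3(BJ)/def2-SVP, in electronic energy, the SMD (solvation model based on density) continuum model of acetonitrile in place of the gas phase moves the barrier, counted from the separated molecules, by 0.1 kcal/mol: the two values count as about the same. For the second solvent, at B3LYP-D3(BJ)/def2-SVP, in electronic energy, a conductor-like polarizable continuum model of toluene in place of the gas phase moves the barrier, counted from the separated molecules, by 0.3 kcal/mol: the two values count as about the same, and at B3LYP-D3(BJ)/def2-SVP, in electronic energy, the SMD (solvation model based on density) continuum model of toluene in place of the gas phase moves the barrier, counted from the separated molecules, by 0.6 kcal/mol: the two values count as about the same.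

The step ends in a -21.8 kcal/mol reaction energy at ωB97M-V/def2-TZVP//B3LYP-D3(BJ)/def2-SVP in the gas phase, in electronic energy, between the minima at the two ends of the path. The geometry's own level gives a -13.6 kcal/mol reaction energy at B3LYP-D3(BJ)/def2-SVP in the gas phase, in electronic energy, between the minima at the two ends of the path. The step also has a -27.2 kcal/mol reaction energy at ωB97M-V/def2-TZVP//B3LYP-D3(BJ)/def2-SVP in the gas phase, in electronic energy, between the separate, relaxed molecules of the two sides. The blind forecast of -30.0 kcal/mol for the reaction energy in electronic energy between the separate, relaxed molecules of the two sides at ωB97M-V/def2-TZVP//B3LYP-D3(BJ)/def2-SVP in the gas phase turned out 2.8 kcal/mol too low.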